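`COc1ccccc1[C@:8]1(C(F)(F)F)[CH2:5][C:1](=O)[O:9]1`

Look first at the carbon that carries the most. C8 holds a trifluoromethyl group and a phenyl ring with a methoxy group on the ring carbon next to the point of attachment, and it is also bonded to O9 and to the methylene carbon C5. Next door, C5 links C8 to the carbonyl carbon C1, and C1 is bonded to O9. Walk around and you close a ring of four atoms: C8, C5, C1, O9.

Now write the whole change down: `COc1ccccc1[C@:8]1(C(F)(F)F)[CH2:5][C:1](=O)[O:9]1>>COc1ccccc1[C:8](C(F)(F)F)=[CH2:5].O=[C:1]=[O:9]`

What has to happen? C5-C1 breaks and C8-O9 breaks. On the product side, C5-C8 is a double bond, and O9-C1 is a double bond in the carbon dioxide.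

As drawn, from left to right, this step is a loss of carbon dioxide from a beta-lactone ([2+2] cycloreversion to an alkene).

How high is the barrier to this change, and how far does that number differ from one level to another? Those are your open questions. The saddle point and the minima on both sides were optimised at B3LYP-D3(BJ)/def2-SVP in the gas phase, and every other level you meet here is a single point on those geometries.

Unless something else is named, an energy here is an electronic energy at B3LYP-D3(BJ)/def2-SVP in the gas phase, and a barrier is counted from the reactant at its lowest located minimum.

Take the shifts before the barriers. What does the dispersion term do, the term that B3LYP/def2-SVP leaves out? At B3LYP-D3(BJ)/def2-SVP, in electronic energy, the D3(BJ) dispersion term lowers the barrier, counted from the reactant at its lowest located minimum, by 1.6 kcal/mol. And with another basis set, at B3LYP/6-31G(d)? In electronic energy in the gas phase, the change from B3LYP-D3(BJ)/def2-SVP to B3LYP/6-31G(d)//B3LYP-D3(BJ)/def2-SVP moves the barrier, counted from the reactant at its lowest located minimum, by 0.6 kcal/mol, which counts as about the same (this shift includes the effect of dropping the dispersion correction). And with another functional on the same basis set? In electronic energy in the gas phase, the change from B3LYP-D3(BJ)/def2-SVP to ωB97X-D/def2-SVP//B3LYP-D3(BJ)/def2-SVP raises the barrier, counted from the reactant at its lowest located minimum, by 10.0 kcal/mol.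

Now the barriers themselves, in the same order. Your starting figure for this saddle point is a 35.4 kcal/mol barrier in electronic energy above the reactant at its lowest located minimum at B3LYP-D3(BJ)/def2-SVP in the gas phase. Next you have a 37.0 kcal/mol barrier in electronic energy above the reactant at its lowest located minimum at B3LYP/def2-SVP//B3LYP-D3(BJ)/def2-SVP in the gas phase. With the other basis set, the calculation has a 36.0 kcal/mol barrier in electronic energy above the reactant at its lowest located minimum at B3LYP/6-31G(d)//B3LYP-D3(BJ)/def2-SVP in the gas phase. The last entry is a 45.4 kcal/mol barrier in electronic energy above the reactant at its lowest located minimum at ωB97X-D/def2-SVP//B3LYP-D3(BJ)/def2-SVP in the gas phase.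

What about the two ends of the step, the ring on one side and the alkene with carbon dioxide on the other? Again you begin at the geometry's own level, with a reaction energy of -7.6 kcal/mol in electronic energy between the separate, relaxed molecules of the two sides at B3LYP-D3(BJ)/def2-SVP in the gas phase. Then comes a reaction energy of -12.1 kcal/mol in electronic energy between the separate, relaxed molecules of the two sides at B3LYP/def2-SVP//B3LYP-D3(BJ)/def2-SVP in the gas phase. After that you have a reaction energy of -10.6 kcal/mol in electronic energy between the separate, relaxed molecules of the two sides at B3LYP/6-31G(d)//B3LYP-D3(BJ)/def2-SVP in the gas phase. The series closes with a reaction energy of -3.2 kcal/mol in electronic energy between the separate, relaxed molecules of the two sides at ωB97X-D/def2-SVP//B3LYP-D3(BJ)/def2-SVP in the gas phase.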